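`COc1ccc([N:6]=[N+:9]=[N-:3])cc1.C[C:7]#[C:8]Br`

Two bonds have to be made, and N6-C7 and N3-C8 form in this step, while the drawn equation marks no bond as broken outright. Two other bonds stay in place with a changed character: N9-N3, drawn as a double bond in the azide chain, and C7-C8, drawn as a triple bond, both end as bonds of a new ring.

The azide is `COc1ccc([N:6]=[N+:9]=[N-:3])cc1`. A benzene ring carries the azide chain on one carbon and a methoxy group on the carbon opposite. N6 is the nitrogen bonded to the benzene ring, N9 the central nitrogen with a formal positive charge, and N3 the terminal nitrogen with a formal negative charge.

The other reactant is `C[C:7]#[C:8]Br`, a three-carbon chain with a triple bond. C7 carries a methyl group and C8 a bromine atom, so neither carbon of the triple bond bears a hydrogen. On the reacting atoms, then, sit the methoxyphenyl group at N6, the methyl group at C7 and the bromine at C8, while N9 and N3 carry no substituent. The methoxy group stands on the benzene ring, separated from the reacting atoms by that ring.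

The product `COc1ccc(-n2nnc(Br)c2C)cc1` is a triazole, with a five-membered ring of three nitrogens and two carbons. The equation fixes which atoms end up joined; of the path between reactants and product it shows nothing. In the labelled form, `COc1ccc(-[n:6]2[n:9][n:3][c:8](Br)[c:7]2C)cc1`, the ring runs from N6 to N9, then N3, then C8, then C7 and back to N6. Each group keeps its atom: the methoxyphenyl group stays on N6, the methyl group on C7 and the bromine on C8. The methyl group thus stands on the ring atom next to the one bearing the methoxyphenyl group, and the bromine stands on the ring carbon next to N3.

This reaction's class has a card, which rests on 56 reactions of our own computing; each is, as drawn, a 1,3-dipolar cycloaddition of an azide to an alkyne, and has a path that joins its two ends; all of them pair an azide with an internal alkyne or ethyne. A barrier counts from the separated molecules; all energies are electronic, at ωB97M-V/def2-TZVP//B3LYP-D3(BJ)/def2-SVP in the gas phase. From 15.1 kcal/mol to 21.6 kcal/mol run the middle eight tenths of the card's barriers; the median of all is 20.0 kcal/mol. Tried on its own members, each left out in turn, the median of the others misses the calculated barrier by 2.0 kcal/mol on the mean; 75% of these estimates lie within two kcal/mol. Made without this reaction, the estimate is 19.9 kcal/mol. The calculation gives a barrier of 20.9 kcal/mol. That lies inside the span of the card's middle eight tenths. At 1.0 kcal/mol too low, the estimate's miss is smaller than the card's mean error of 2.0 kcal/mol. At the saddle point, for N6-C7 the card's middle eight tenths run from 2.15 Å to 2.30 Å, the card's estimate is 2.23 Å, the calculated length 2.28 Å; for N3-C8 the card's middle eight tenths run from 2.12 Å to 2.25 Å, the card's estimate is 2.16 Å, the calculated length 2.16 Å. The saddle point is early, judged by how far the bond changes have come.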